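Reacting atoms as drawn, in `[CH:6]#[N+:2][NH-:7].C/[CH:4]=[CH:1]/CO>>C[C@@H:4]1[NH:7][N:2]=[CH:6][C@H:1]1CO`: C4 carries a methyl group, C1 a hydroxymethyl group, and C6 and N7 each carry one hydrogen. The step drawn here, read from left to right, is a 1,3-dipolar cycloaddition of a nitrile imine to an alkene. The nitrile imine is a three-atom chain of C6, N2 and N7, with C6 triple-bonded to N2, a formal positive charge on N2 and a formal negative charge on N7. The alkene, drawn trans, has its carbon-carbon double bond between C1 and C4. Two bonds form: C6-C1 and N7-C4. C1-C4 drops to a single bond. C6-N2, drawn triple in the reactant, is drawn double in the product, which carries no formal charges. The product `C[C@@H:4]1[NH:7][N:2]=[CH:6][C@H:1]1CO` has a five-membered ring of N7, N2, C6, C1 and C4, with a defined configuration drawn at C1 and at C4. As its zero a barrier has the separated molecules; no structure was relaxed in a solvent model: each such model acts on the gas-phase geometries as they are; one level serves throughout, B3LYP-D3(BJ)/def2-SVP, and the energies are electronic. This step's barrier is 4.0 kcal/mol in the gas phase and 7.6 kcal/mol in a conductor-like polarizable continuum model of acetonitrile; the shift with the change of medium is +3.6 kcal/mol. With 217 steps of this class counted, the median of the shifts is +2.2 kcal/mol, and +1.4 kcal/mol to +3.0 kcal/mol is the span of eight in ten; this step, itself counted, lies above that span. With a further step of the class in view, the barrier in the gas phase plus 2.2 kcal/mol serves as the estimate of the one in the conductor-like model of acetonitrile, plus or minus 0.8 kcal/mol, the span's greatest distance from the median; the margin speaks of the shift alone and leaves open whether the continuum model is right. Carried out on this step, the rule gives 4.0 kcal/mol plus 2.2 kcal/mol, that is 6.2 kcal/mol; computed in the conductor-like model of acetonitrile, the barrier is 7.6 kcal/mol; the two lie 1.4 kcal/mol apart, outside the margin; the barrier in the gas phase, left as it is, lies 3.6 kcal/mol from the value computed in the conductor-like model of acetonitrile.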